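`O=[C:7]1[CH2:6]/[C:5](=C\c2ccncc2)[O:9]1`

Two bonds have to break, C6-C7 and O9-C5, in the reaction as drawn: `O=[C:7]1[CH2:6]/[C:5](=C\c2ccncc2)[O:9]1>>O=[C:7]=[O:9].C(c1ccncc1)=[C:5]=[CH2:6]`. As drawn, from left to right, this step is a loss of carbon dioxide from a 4-alkylidene beta-lactone to an allene. The reactant is a four-membered ring of C5, C6, C7 and O9. C7 is the carbonyl carbon of the lactone: it carries an oxygen outside the ring by a double bond, and it is joined to the ring oxygen O9 and to the methylene carbon C6. C5 stands between C6 and O9 and has a double bond outside the ring to a carbon with one hydrogen. That carbon carries a pyridine ring through the position opposite the ring nitrogen. The two breaking bonds lie on opposite sides of the ring, and the molecule splits into two molecules. C7 leaves with O9, and C7-O9 rises to a double bond, which gives carbon dioxide. C6-C5 rises to a double bond, which gives an allene with C5 as its central carbon and C6 as its methylene end. On geometries from B3LYP-D3(BJ)/def2-SVP throughout: electronic energies in the gas phase, with barriers from the reactant at its lowest located minimum. This step's barrier reads 49.8 kcal/mol at B3LYP-D3(BJ)/def2-SVP and 46.0 kcal/mol at B3LYP-D3(BJ)/def2-TZVP, a move by -3.8 kcal/mol. Eight of ten of the 60 steps of its class computed alike show a move between -4.1 kcal/mol and -2.8 kcal/mol, with a median of -3.6 kcal/mol: this step lies inside that span. For a next step computed alike expect the barrier at B3LYP-D3(BJ)/def2-TZVP within 0.8 kcal/mol of its barrier at B3LYP-D3(BJ)/def2-SVP plus the class's median: of the steps counted, eight of ten or more bear that out. Taken as it is, this step's barrier at B3LYP-D3(BJ)/def2-SVP misses the one at B3LYP-D3(BJ)/def2-TZVP by 3.8 kcal/mol; once the median is added the distance is 0.2 kcal/mol (the sum: 46.2 kcal/mol): within the allowance. This step is itself among the 60 steps counted.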